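Which bond has to be made and which has to be broken, among the named atoms of `C[C@H](c1ccccc1F)[CH:3]=[O+:6][BH-:7](C)C>>C[C@H](c1ccccc1F)[CH2:3][O:6][B:7](C)C`?

As drawn, from left to right, this step is a hydride shift from boron to carbon in the Lewis adduct of a borane and a carbonyl compound.

The new bond is H7-C3, and the bond that breaks is B7-H7. These two changes carry H7 from one end of the chain B7, O6, C3 to the other. In the same step C3-O6 drops to a single bond. O6 stays bonded to both B7 and C3, and B7-O6 is drawn as a single bond on both sides.

What does the reactant hold at these atoms? B7 carries four substituents, namely two methyl groups, H7 and O6, and it bears the formal negative charge. O6 bears the formal positive charge and is joined to C3 by a double bond. C3 carries one hydrogen and is also bonded to a stereocentre.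

What lies beyond the reacting atoms? The stereocentre is a carbon with one hydrogen, one methyl group and a benzene ring. That six-membered ring carries a fluorine on the ring carbon next to the one bonded to the stereocentre. The stereocentre is drawn with the same configuration on both sides, and its four substituents stay attached.

What is new in the product? C3 now bears two hydrogens, the former H7 among them, and is a methylene group between O6 and the stereocentre. O6 has two single bonds. B7 has three substituents, the two methyl groups and O6. Neither O6 nor B7 bears a formal charge.

Both barriers are electronic energies in the gas phase, counted from the reactant at its lowest located minimum, on geometries from B3LYP-D3(BJ)/def2-SVP.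

The barrier of this step: 11.9 kcal/mol at B3LYP-D3(BJ)/def2-SVP; 11.0 kcal/mol at B3LYP-D3(BJ)/def2-TZVP; the move, -0.9 kcal/mol.

The class's own record, 30 steps computed alike: a median move of -0.7 kcal/mol, eight of ten from -1.2 kcal/mol to -0.4 kcal/mol: this step lies inside that span.

The barrier at B3LYP-D3(BJ)/def2-SVP with the class's median added came within 0.5 kcal/mol of the barrier at B3LYP-D3(BJ)/def2-TZVP in eight of ten or more of these steps: allow for as much on a next step of the class.

For this step too the sum came within the allowance: 11.2 kcal/mol, 0.2 kcal/mol from its barrier at B3LYP-D3(BJ)/def2-TZVP.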